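Bonds to keep straight in `c1cc(/[C:9](=[CH:5]/[CH:3]=[CH2:4])[CH:2]=[CH2:7])ccn1>>c1cc([C:9]2=[CH:2][CH2:7][CH2:4][CH:3]=[CH:5]2)ccn1`: C4-C7 forms, and it is the one new bond of the step. As drawn, from left to right, this step is a 6 pi electrocyclic ring closure. Every other change is a shift of bond order between neighbours along one chain of carbons. C3-C5 rises to a double bond. C9-C2 rises to a double bond. C4-C3, C5-C9 and C2-C7 each drop to a single bond.

Reading the reactant: the chain runs C7, C2, C9, C5, C3, C4, six carbons in a row. Its double bonds are C2-C7, C5-C9 and C4-C3, and its single bonds are C9-C2 and C3-C5. That makes it a triene with a pyridyl group on the chain.

Reading the product: it is a cyclohexadiene, a six-membered carbon ring with the same pyridyl group on it. The two ends of the old chain, C4 and C7, are now neighbours, and both are methylene carbons of the ring. The diene unit runs C2, C9, C5, C3. Three double bonds go in; two double bonds and the new single bond come out.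

What the reacting atoms bear: C4 and C7, the two atoms of the new bond, are bare methylene ends in the reactant, each with two hydrogens and no substituent. C2, C3 and C5 carry one hydrogen each. C9 carries no hydrogen. It holds the one substituent of the chain, the pyridyl group, joined through the ring carbon para to the nitrogen. Counted along the chain, C9 is two bonds from C7 and three bonds from C4, which leaves the chain unsymmetrical about its substituent. The group sits on a carbon of the central double bond in the reactant and on an inner carbon of the diene unit in the product. No hydrogen moves: every carbon of the chain keeps its count on both sides of the arrow. The pyridine ring and its nitrogen appear in none of the bond changes.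

Energies are electronic, at B3LYP-D3(BJ)/def2-SVP in the gas phase, counted from the minimum at the reactant end of the path; how far a bond has come means the share made of its change in Wiberg bond order between the path's two ends. This step's barrier is 24.6 kcal/mol and its reaction energy -21.5 kcal/mol. The saddle point has C4-C7 at 2.27 Å (bond order 0.41). At the saddle point the forming bond has come 39% of its way; its class, 174 steps computed alike, has a median of 40%, with eight of ten from 37% to 41%: this step lies inside that span. Of these steps the half with a reaction energy of -22.7 kcal/mol or under has its saddle points at a median of 41%, the other half at 39%: 2 points apart, the more downhill half the further along, but step by step the tie is weak (a correlation of -0.45 between reaction energy and progress; short of -0.50): in this class the two halves do not part clearly; this step is of the less downhill half. Its class beside two others computed alike, in the order of their median reaction energies; each gives that median and the median of how far the bonds have come at the saddle points: a 1,3-dipolar cycloaddition of a nitrile imine to an alkyne, 149 steps: -107.9 kcal/mol, 15%; this step's class, 174 steps: -22.7 kcal/mol, 40%; a cheletropic loss of sulfur dioxide from a 3-sulfolene to a diene, 408 steps: +1.1 kcal/mol, 54%. In this step's class the bonds have come within 3 points of the class's median in eight of ten or more of the steps: so much to allow for on a next step of the class. At the more reliable ωB97M-V/def2-TZVP the median reaction energy for the cheletropic loss of sulfur dioxide from a 3-sulfolene to a diene would be about +14 kcal/mol in place of +1.1 kcal/mol.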